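What sits on the reacting atoms, as drawn in `C[C@:8]1(c2ccncc2)[CH:6]=[CH:2][CH2:7][S:1]1(=O)=O>>C/[C:8](c1ccncc1)=[CH:6]\[CH:2]=[CH2:7].O=[S:1]=O`? C8 carries a methyl group and a pyridine ring, and it is bonded to S1 and to C6. S1 carries two oxygens and is also bonded to C7, a methylene carbon, and these atoms together with C2 form a five-membered ring. C6 and C2 are the two carbons of the ring's double bond, each with one hydrogen, and C2 is bonded to C7. As drawn, from left to right, this step is a cheletropic loss of sulfur dioxide from a 3-sulfolene to a diene. What has to change can be counted from the drawing. C8-S1 breaks, and C7-S1 breaks. C8-C6 rises to a double bond, C2-C7 rises to a double bond, and C6-C2 drops to a single bond.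

A sceptic wants to know what stands behind any barrier quoted for this step. How high is it, and at which level? How far does the number differ from level to level? Does the step cost energy or release it at each of them? The saddle point and the minima on both sides were optimised at B3LYP-D3(BJ)/def2-SVP; every other level here is a single point on those geometries. The level is B3LYP-D3(BJ)/def2-SVP in the gas phase and the energies are given in electronic energy, unless something else is named; a barrier is counted from the reactant at its lowest located minimum.

The optimisation itself comes first: the calculation gives an 18.1 kcal/mol barrier in electronic energy above the reactant at its lowest located minimum at B3LYP-D3(BJ)/def2-SVP in the gas phase. What is left once the dispersion term is removed? On the same geometries the calculation shows a 17.1 kcal/mol barrier in electronic energy above the reactant at its lowest located minimum at B3LYP/def2-SVP//B3LYP-D3(BJ)/def2-SVP in the gas phase. What does a different functional give, taken with one basis set and then with another? With the first basis set there is a 28.8 kcal/mol barrier in electronic energy above the reactant at its lowest located minimum at M06-2X/6-31G(d)//B3LYP-D3(BJ)/def2-SVP in the gas phase. With the second, the computed value is a 29.9 kcal/mol barrier in electronic energy above the reactant at its lowest located minimum at M06-2X/def2-TZVP//B3LYP-D3(BJ)/def2-SVP in the gas phase. A third functional remains to be checked, and it brings a 31.9 kcal/mol barrier in electronic energy above the reactant at its lowest located minimum at ωB97X-D/def2-TZVP//B3LYP-D3(BJ)/def2-SVP in the gas phase.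

Now the two sides of the equation, in the same order of levels. Is the sign of the reaction energy secure? The optimisation level has a 5.4 kcal/mol reaction energy in electronic energy between the separate, relaxed molecules of the two sides at B3LYP-D3(BJ)/def2-SVP in the gas phase. Its counterpart with the dispersion term removed has a -5.3 kcal/mol reaction energy in electronic energy between the separate, relaxed molecules of the two sides at B3LYP/def2-SVP//B3LYP-D3(BJ)/def2-SVP in the gas phase. The second functional gives a 12.2 kcal/mol reaction energy in electronic energy between the separate, relaxed molecules of the two sides at M06-2X/6-31G(d)//B3LYP-D3(BJ)/def2-SVP in the gas phase. Its other basis set gives a 12.3 kcal/mol reaction energy in electronic energy between the separate, relaxed molecules of the two sides at M06-2X/def2-TZVP//B3LYP-D3(BJ)/def2-SVP in the gas phase. The third functional gives an 11.6 kcal/mol reaction energy in electronic energy between the separate, relaxed molecules of the two sides at ωB97X-D/def2-TZVP//B3LYP-D3(BJ)/def2-SVP in the gas phase.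

How large is each difference in the barrier, then, when it is counted against the level of the geometry? The dispersion term is the first thing to check. At B3LYP-D3(BJ)/def2-SVP, in electronic energy, the D3(BJ) dispersion term moves the barrier, counted from the reactant at its lowest located minimum, by 1.0 kcal/mol, which counts as about the same. Next stands the second functional with its first basis set. In electronic energy in the gas phase, the change from B3LYP-D3(BJ)/def2-SVP to M06-2X/6-31G(d)//B3LYP-D3(BJ)/def2-SVP raises the barrier, counted from the reactant at its lowest located minimum, by 10.7 kcal/mol. The second basis set needs its own count. In electronic energy in the gas phase, the change from B3LYP-D3(BJ)/def2-SVP to M06-2X/def2-TZVP//B3LYP-D3(BJ)/def2-SVP raises the barrier, counted from the reactant at its lowest located minimum, by 11.8 kcal/mol. One level is still open, that of the third functional. In electronic energy in the gas phase, the change from B3LYP-D3(BJ)/def2-SVP to ωB97X-D/def2-TZVP//B3LYP-D3(BJ)/def2-SVP raises the barrier, counted from the reactant at its lowest located minimum, by 13.8 kcal/mol.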